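Start with what sits on the reacting atoms. In `CC(=O)[CH:1]=[N+:3]=[N-:2]` the carbon C1 carries one hydrogen and an acetyl group, so a carbonyl group stands right next to it. C1 is joined to N3, the middle nitrogen, with N2 at the open end of the chain. In `COC[C:8]#[C:4]C` the triple bond runs between C8 and C4. C8 carries a methoxymethyl group and C4 a plain methyl group, so neither end of the triple bond has a hydrogen on it. Put the two partners side by side and the step as drawn is `CC(=O)[CH:1]=[N+:3]=[N-:2].COC[C:8]#[C:4]C>>COC[C:8]1=[C:4](C)[N:2]=[N:3][C@@H:1]1C(C)=O`. The step drawn here, read from left to right, is a 1,3-dipolar cycloaddition of a diazo compound to an alkyne.

Reading the drawing, two bonds form: C1-C8 and N2-C4. C1 therefore ends up joined to C8, and N2, the open end of the nitrogen chain, ends up joined to C4. C1-N3 drops to a single bond, and C8-C4 is drawn as a double bond on the product side. The acetyl group stays on C1, the methoxymethyl group on C8 and the methyl group on C4. The product `COCC1=C(C)N=N[C@@H]1C(C)=O` has a five-membered ring of three carbons and two nitrogens.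

Unless something else is named, barriers are counted from the complex of the two partners and given in electronic energy, in the gas phase, at B3LYP-D3(BJ)/def2-SVP. The bond orders are of Wiberg's kind, in the IAO basis and the charges are IAO charges. Where on the path does the transition state lie? The transition state is reached at 34% of the stretch of the path in which the bonds change. The atoms to look at there are C1, C8, N2 and C4: the point at 34% of the stretch of the path in which the bonds change has an electronic energy at B3LYP-D3(BJ)/def2-SVP in the gas phase of 22.5 kcal/mol above the complex of the two partners, with 2.27 Å for C1-C8 (bond order 0.29), 2.22 Å for N2-C4 (0.29).

How high is that barrier? The calculation gives a 22.5 kcal/mol barrier above the complex of the two partners, in electronic energy at B3LYP-D3(BJ)/def2-SVP in the gas phase. Beside it stands a 24.7 kcal/mol barrier above the complex of the two partners, in electronic energy at ωB97M-V/def2-TZVP//B3LYP-D3(BJ)/def2-SVP in the gas phase.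

How far have the two forming bonds changed at the transition state? At the transition state the two forming bonds stand, on average, at 28% of their change in bond order; under 40% counts as early and over 60% as late, so it is early; the per cent of the stretch measures something else, the place on the way. In the optimised structure the reacting atoms form a ring of five atoms, and the carbonyl group on C1 is s-trans: its oxygen stands on the side of its bond to C1 away from the double bond C1-N3. The path has a single stage.

Then look again at C1-C8 and N2-C4: the point at 75% of the stretch of the path in which the bonds change has an electronic energy at B3LYP-D3(BJ)/def2-SVP in the gas phase of 4.4 kcal/mol below the complex of the two partners, with 1.78 Å for C1-C8 (bond order 0.82), 1.80 Å for N2-C4 (0.80). The point at 75% of that stretch is not the path's end: its energy stands 36.1 kcal/mol above the minimum at the product end of the path. For the step as drawn, the calculation finds a reaction energy that comes to -40.5 kcal/mol between the minima at the two ends of the path, in electronic energy at B3LYP-D3(BJ)/def2-SVP in the gas phase.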